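What has to be known about this step between the substrate and the furan, `c1c(ccc(CN2CCN(CC2)C(=O)/[CH:1]=[CH:7]/c2cccnc2)c1)OC(F)(F)F.[cH:4]1o[cH:5][cH:9][cH:3]1>>[C@H:7]1(c2cnccc2)[C@@H:1]([C@H:4]2[CH:3]=[CH:9][C@@H:5]1O2)C(N1CCN(CC1)Cc1ccc(OC(F)(F)F)cc1)=O`? The forecaster thought of the furan as the four-carbon diene and of the alkene of the unsaturated amide as the two-carbon partner.

How high should the barrier be? The forecaster reasoned that the furan would have to give up its aromatic stabilisation. It expected relatively little driving force from the product. It judged the alkene a poor partner, since the nitrogen should donate into the amide carbonyl. The forecaster argued that the substituents at both ends of the alkene should hamper each forming bond. It expected the alkene to lose its conjugation with the pyridyl ring and the carbonyl group. The pyridyl ring was thought to add only modest electron withdrawal.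

How long should the two forming bonds be? The forecaster reasoned that the carbonyl group would polarise the alkene and make C7 the more electrophilic end. It expected this to favour C7-C5 as the shorter bond, with charge developing on C1 held by the amide. The pyridyl ring on C7 should partly oppose that polarisation, so the forecaster expected only a moderate difference between C7-C5 and C1-C4.

What do the drawn structures settle? C7-C5 and C1-C4 are new bonds, C1-C7, C5-C9 and C3-C4 drop to single bonds, and C9-C3 rises to a double bond. In the product the furan oxygen bridges C5 and C4. As drawn, the step is a Diels-Alder reaction.

Now the energies. The source of both energies and geometries is OrbMol v2, which is a neural network potential. The potential imitates ωB97M-V with def2-TZVPD. A small network trained on similar steps at the potential's target DFT level corrected both geometries and energies. The zero is the partners' complex, in gas-phase electronic energy.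

How high does the saddle point stand? The calculation arrives at a barrier of 25.7 kcal/mol. The blind guess of 27.0 kcal/mol for the barrier was 1.3 kcal/mol too high. And the two sides compared? Here the calculation places a -4.7 kcal/mol reaction energy from start to end of the path. The start is one located arrangement of the partners, in one conformer, which need not be the lowest.

How far has each bond changed at the transition state? Charges and Wiberg bond orders are those of GFN2-xTB. The two new bonds show C7-C5 with a bond order of 0.39 at the transition state and C1-C4 with a bond order of 0.36. The alkene carbons carry C1-C7 with a bond order of 1.39. Around the furan ring stand C5-C9 with a bond order of 1.29, C9-C3 with a bond order of 1.57 and C3-C4 with a bond order of 1.29. Has charge moved between the partners? The substrate has taken up electron density at the saddle point, and the furan has given up electron density at the saddle point.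

There remain the lengths. What does a finished bond measure in this molecule? The product has C7-C5 of length 1.57 Å at the end of the path and C1-C4 at 1.57 Å at the path's end. Turning to the saddle point, the computed structure has C7-C5 of length 2.07 Å at the saddle. The guess of 2.12 Å for C7-C5 ended up 0.05 Å too long. The other new bond appears as C1-C4 at 2.13 Å in the transition state. The forecast of 2.29 Å for C1-C4 turned out 0.16 Å too long. The carbonyl group on the alkene lies away from the diene (exo), and the other approach is not told here.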